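Student: When someone quotes "the barrier" of a step, what exactly is that number?

Tutor: Three bonds change in `CO[Si:5]OC.CC(C)(C)[SiH3:6]>>CO[SiH:5](OC)[SiH2:6]C(C)(C)C`: Si5-Si6 forms, Si5-H6 forms, and Si6-H6 breaks. On the left, `CO[Si:5]OC` has Si5 bound to two methoxy groups and to nothing else, and `CC(C)(C)[SiH3:6]` has Si6 bound to a tert-butyl group and three hydrogens, one of them H6. On the right, `CO[SiH:5](OC)[SiH2:6]C(C)(C)C` has Si5 bound to both methoxy groups, to Si6 and to the former H6, and Si6 keeps the tert-butyl group and two hydrogens. The step drawn here, read from left to right, is an insertion of a silylene into the Si-H bond of a hydrosilane.

One saddle point lies between these two ends, and your question splits into several. How high is it? Counted from where? And at which level of theory?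

We need a convention to begin with: unless something else is named, barriers are counted from the separated molecules and given in electronic energy, in the gas phase, at ωB97M-V/def2-TZVP//B3LYP-D3(BJ)/def2-SVP. Under that convention the step has a 21.5 kcal/mol barrier at ωB97M-V/def2-TZVP//B3LYP-D3(BJ)/def2-SVP in the gas phase, in electronic energy, above the separated molecules.

Now the starting point. Two partners can be counted as separated molecules, or from the complex that they form once they have met, at the reactant end of the path. That minimum is a zero of its own, for one and the same saddle point. From that minimum the calculation reports a 24.8 kcal/mol barrier at ωB97M-V/def2-TZVP//B3LYP-D3(BJ)/def2-SVP in the gas phase, in electronic energy, above the complex of the two partners. The gap between the two zeros comes as a number too: counted from the complex of the two partners the barrier in electronic energy at B3LYP-D3(BJ)/def2-SVP in the gas phase is 6.3 kcal/mol higher than counted from the separated molecules. The depth of the complex is no sharp number here: in a double-zeta basis close partners borrow each other's basis functions, and that lowers both the complex and the transition state by a few kcal/mol against the separated molecules.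

Now hold the structures fixed and change only the level of theory. The saddle point and the minima stay exactly where they were. Side by side, level after level on the same structures (the saddle point and the minima on both sides, from B3LYP-D3(BJ)/def2-SVP), the barrier in electronic energy above the separated molecules in the gas phase reads 21.5 kcal/mol at B3LYP-D3(BJ)/def2-SVP, 28.4 kcal/mol at B3LYP/6-31G(d), 23.1 kcal/mol at M06-2X/6-311+G(d,p), 21.6 kcal/mol at ωB97X-D/def2-SVP and 21.5 kcal/mol at ωB97M-V/def2-TZVP. Taking the level of the geometries as the reference, from B3LYP-D3(BJ)/def2-SVP to B3LYP/6-31G(d)//B3LYP-D3(BJ)/def2-SVP the barrier, counted from the separated molecules, rises by 6.9 kcal/mol; both barriers are in electronic energy in the gas phase. Against that same reference, from B3LYP-D3(BJ)/def2-SVP to M06-2X/6-311+G(d,p)//B3LYP-D3(BJ)/def2-SVP the barrier, counted from the separated molecules, rises by 1.6 kcal/mol; both barriers are in electronic energy in the gas phase. Last in this comparison, from B3LYP-D3(BJ)/def2-SVP to ωB97X-D/def2-SVP//B3LYP-D3(BJ)/def2-SVP the barrier, counted from the separated molecules, moves by 0.1 kcal/mol: the two values count as about the same; both barriers are in electronic energy in the gas phase.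

Where does the step lead? The path ends at the minimum on the product side.

The step has a -22.7 kcal/mol reaction energy at B3LYP-D3(BJ)/def2-SVP in the gas phase, in electronic energy, between the minima at the two ends of the path. It also has a -22.5 kcal/mol reaction energy at ωB97M-V/def2-TZVP//B3LYP-D3(BJ)/def2-SVP in the gas phase, in electronic energy, between the minima at the two ends of the path.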